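Student: Can you walk me through this step? `COc1ccccc1[B@@H-:6](C)[N+:5](C)=[CH2:4]>>COc1ccccc1[B:6](C)[N:5](C)[CH3:4]`

Tutor: How far has H6 travelled from B6 toward C4 by the time the path reaches its saddle point? Let us read the drawing and work up to that. The step drawn here, read from left to right, is a hydride shift from boron to carbon in the Lewis adduct of a borane and an imine. The step starts from the Lewis adduct of the borane and the imine, and the B-N bond stays; the saddle point and the path are computed here for that adduct alone, in the gas phase.

On the left, B6 holds four groups: H6, a methyl group, N5 and a benzene ring that has a methoxy group on the carbon next to the one bound to boron. B6 carries the formal negative charge. N5 carries the formal positive charge, a methyl group and a double bond to C4, a methylene end. On the right, B6 holds three groups, and C4 has become a methyl group on N5. One bond forms, H6-C4, and one breaks, B6-H6. C4-N5 drops to a single bond.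

Now follow the hydrogen. H6 begins on boron, with a B6-H6 distance of 1.23 Å at the reactant end of the path. The saddle point, a structure with a single imaginary frequency of 336i cm-1, has 1.91 Å for H6-C4 and 1.26 Å for B6-H6 at the transition state. The path closes with an H6-C4 distance of 1.09 Å at the product end of the path.

What do those distances mean for the bonds themselves? The bond orders are of Wiberg's kind, in the IAO basis and the charges are IAO charges, at B3LYP-D3(BJ)/def2-SVP. The saddle point has H6-C4 with a bond order of 0.11 at the transition state and B6-H6 with a bond order of 0.76. The double bond of the drawing appears there as C4-N5 with a bond order of 1.53. H6-C4 has covered 11% of the way to its product bond order, and B6-H6 has covered 19% of the way to its product bond order. On average the two forming and breaking bonds stand at 15% of their change in bond order. The saddle point is early, and along the path the bonds change in one stage.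

Which motion carries the system over the saddle point? H6-C4 makes up 98% of the stretching of the two forming and breaking bonds in the imaginary mode, and B6-H6 makes up 2% of the stretching of the two forming and breaking bonds in the imaginary mode.

Does the migrating hydrogen carry charge with it? The calculation has H6 with a charge of -0.05 e at the reactant end of the path and H6 with a charge of 0.02 e at the transition state.

How high is the climb, then? What follows is free energy (low modes after Grimme, 1 M) at ωB97M-V/def2-TZVP on geometries from B3LYP-D3(BJ)/def2-SVP in the gas phase, with each barrier counted from the reactant at its lowest located minimum, wherever nothing else is named. The calculation gives a barrier that comes to 27.9 kcal/mol in free energy (low modes after Grimme, 1 M) above the reactant at its lowest located minimum at ωB97M-V/def2-TZVP//B3LYP-D3(BJ)/def2-SVP in the gas phase. And where does the step end? It ends with a reaction energy that comes to -30.5 kcal/mol in free energy (low modes after Grimme, 1 M) between the reactant and the product, each at its lowest located minimum at ωB97M-V/def2-TZVP//B3LYP-D3(BJ)/def2-SVP in the gas phase.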